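What does this step make of its two molecules, atom by atom? The groups on and next to the reacting atoms stand in the drawing: `C/[N+:4]([CH2-:5])=[CH:2]\C#N.C/[CH:6]=[CH:1]/C=O>>C[N:4]1[CH2:5][C@@H:6](C)[C@H:1](C=O)[C@@H:2]1C#N`. As drawn, from left to right, this step is a 1,3-dipolar cycloaddition of an azomethine ylide to an alkene. On the left side stand two molecules. The three reacting atoms of the azomethine ylide run C2, N4, C5, with a formal positive charge on N4 and a formal negative charge on C5. N4 bears a methyl group and is double-bonded to C2; C2 bears a cyano group and one hydrogen; C5 is a methylene end. The alkene has its double bond between C1 and C6; C1 bears a formyl group and one hydrogen, and C6 bears a methyl group and one hydrogen. On the right side stands one neutral molecule, a ring of five atoms: N4, C5, C6, C1 and C2 in that sequence. Two bonds form: C2-C1 joins the cyano-bearing carbon to the formyl-bearing carbon, and C5-C6 joins the methylene end to the methyl-bearing carbon. C1-C6 drops to a single bond. The carbon-nitrogen double bond of the ylide is a single bond on the product side, and both formal charges are gone. No bond breaks. C2, C1 and C6 are stereocentres in the product as drawn. One set of geometries, optimised at B3LYP-D3(BJ)/def2-SVP, serves both levels; each reaction energy is taken between the separate, relaxed molecules of the two sides; all energies are electronic energies in the gas phase. This step's reaction energy is -53.9 kcal/mol at M06-2X/def2-TZVP and -58.8 kcal/mol at ωB97M-V/def2-TZVP: a shift of -4.9 kcal/mol. Among the 449 steps counted for this class, the shift has its median at -4.5 kcal/mol; -5.3 kcal/mol to -3.6 kcal/mol holds eight of ten; among those counted, this step lies inside that span. With a further step of this class in hand, take 4.5 kcal/mol off its reaction energy at M06-2X/def2-TZVP to estimate the one at ωB97M-V/def2-TZVP; 0.9 kcal/mol is the margin (how far that span reaches from its median); such a margin covers the move from one level to the other and says nothing of the error left at the second. This step by the rule: -53.9 kcal/mol less 4.5 kcal/mol comes to -58.4 kcal/mol; at ωB97M-V/def2-TZVP the calculation gives -58.8 kcal/mol; the two values lie 0.4 kcal/mol apart, inside the margin.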